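`CC(C)/[CH:1]=[S+:2]/[O-:5].CS(=O)(=O)/[CH:3]=[CH:9]/C>>CC(C)[C@@H:1]1[S:2][O:5][C@H:9](C)[C@H:3]1S(C)(=O)=O`

`CC(C)/[CH:1]=[S+:2]/[O-:5].C/[CH:3]=[CH:9]/C>>CC(C)[C@@H:1]1[S:2][O:5][C@H:9](C)[C@H:3]1C`

The two reactions shown share their class: either one, taken from left to right as drawn, is a 1,3-dipolar cycloaddition of a sulfine (a thiocarbonyl oxide) to an alkene.

The single change between the two structures is the group on C3: a methylsulfonyl group in the methylsulfonyl member, a methyl group in the methyl member. In each member the left-hand side has two separate molecules. One is the sulfine, with C1 doubly bonded to S2, an isopropyl group and a hydrogen on C1, a formal positive charge on S2 and a formal negative charge on O5. The other is the alkene, with C3 doubly bonded to C9 and a methyl group on C9. The right-hand side has one molecule, a saturated ring of five atoms running C1, S2, O5, C9, C3 and closing back to C1, with no formal charges. Two bonds are new on that side in both members: C1-C3 forms between the sulfine carbon and one alkene carbon, and O5-C9 forms between the oxygen and the other alkene carbon. C1-S2 drops to a single bond, and C3-C9 drops to a single bond. The varied group is bonded directly to C3 on both sides, an atom whose bonds change. On the right-hand side C3 is a ring carbon between C1 and C9.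

For both members the reaction energy is taken between the separate, relaxed molecules of the two sides, right-hand side less left-hand side; lower means further towards the negative; at 1.0 kcal/mol or less apart, two reaction energies are too close to call; structures are not part of the comparison: reactants and products are those optimised at B3LYP-D3(BJ)/def2-SVP for both levels; what is compared throughout is the electronic reaction energy in the gas phase. At B3LYP-D3(BJ)/def2-SVP, -50.8 kcal/mol is computed as the reaction energy of the methylsulfonyl member, -45.7 kcal/mol as that of the methyl member, so that the methylsulfonyl member lies 5.1 kcal/mol lower. For the reaction energy at ωB97M-V/def2-TZVP the calculation returns -38.8 kcal/mol for the methylsulfonyl member and -37.9 kcal/mol for the methyl member; the two differ by 0.9 kcal/mol: too close to call. The methyl member's reaction energy less the methylsulfonyl member's equals the energy of an exchange on paper, in which the methyl member's reaction runs forwards and the methylsulfonyl member's backwards. The methylsulfonyl member's reaction energy shifts by +12.0 kcal/mol between B3LYP-D3(BJ)/def2-SVP and ωB97M-V/def2-TZVP; the methyl member's shifts by +7.8 kcal/mol; with its sign, the difference is +5.1 kcal/mol before and +0.9 kcal/mol after the change, 4.2 kcal/mol apart. From 376 reactions of this class 480 pairs were formed and counted: the median shift of a reaction energy is 8.2 kcal/mol in size, the median change of a difference 0.8 kcal/mol; eight in ten differences change by 1.7 kcal/mol or less; a lower member is named at B3LYP-D3(BJ)/def2-SVP in 374 pairs; at ωB97M-V/def2-TZVP that member stays lower in 318, gives way in 3, and the call is too close in 53; this pair is part of that count. If a further pair from the class is to be judged, carry the difference at B3LYP-D3(BJ)/def2-SVP over unchanged; eight times out of ten the difference at ωB97M-V/def2-TZVP lies within 1.7 kcal/mol of that; the lower member stays the lower in 318 of 374 pairs that can be ranked; the 0.8 kcal/mol of a difference compares with 8.2 kcal/mol for a reaction energy on its own: at least double; the accuracy of either level is not what these counts test. This pair's own difference changes by 4.2 kcal/mol between the two settings, outside the rule's 1.7 kcal/mol; at B3LYP-D3(BJ)/def2-SVP the lower reaction energy belongs to the methylsulfonyl member; at ωB97M-V/def2-TZVP the call is too close.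

How often such an estimate holds was counted on some computed cases of the class; for further cases it may hold less often.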